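The forecaster could see the structures of the two reactants and the products, and which bonds change; it could see no number from any calculation. The step on the page is `N#CCCOCCC#CC[N:5]1CCCC[C@@H]1c1cccnc1.C=C[CH2:6][Br:1]>>C=C[CH2:6][N@+:5]1(CC#CCCOCCC#N)CCCC[C@@H]1c1cccnc1.[Br-:1]`. The change drawn is a displacement of halide from an alkyl halide by a tertiary amine. The substrate carries a six-membered ring with one nitrogen in it, and a pyridine ring hangs on a carbon next to that nitrogen. That nitrogen is N5, and it also bears a long chain with an ether oxygen and a cyano group at its far end. C6 is the methylene carbon of the allyl bromide, the one that bears Br1. N5-C6 forms and C6-Br1 breaks. In the product N5 carries four carbons and a positive charge, and Br1 stands alone as bromide.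

The forecaster reasoned that N5 would attack C6 from the back and push bromide out. It argued that two neutral reactants would give a pair of opposite charges, and that the electronic energy would have to pay for that in full. The forecaster thought the vinyl group next to C6 should bring the barrier down, and it thought bromide a good leaving group. Against that, the forecaster expected the ring carbon with the pyridyl group and the propargylic chain to make the approach to N5 harder. It also reasoned that these groups would make N5 a weaker nucleophile. The forecaster judged the barrier by weighing these effects against one another. For the geometry, it expected C6-Br1 to be strongly stretched at the saddle point. The forecaster expected N5-C6 there to be clearly longer than in the product.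

Both geometries and energies stem from a neural network potential named OrbMol v2. For what comes next, gas-phase electronic energy is meant, measured from the complex of both partners, unless noted. How high is the step? The computation returns a 23.9 kcal/mol barrier. The blind forecast of 19.0 kcal/mol for the barrier turned out 4.9 kcal/mol too low. The path began from a single starting conformer.

Now the shape of the saddle point. Charges and Wiberg bond orders are those of GFN2-xTB. The three reacting atoms stand with N5-C6-Br1 at 159° at the saddle point. The same structure shows a bond order of 0.31 for N5-C6 in the transition state and a bond order of 0.46 for C6-Br1.

Next come the lengths, one bond at a time. The reactant has C6-Br1 measuring 1.97 Å at the reactant end, and the saddle point has C6-Br1 measuring 2.57 Å in the transition state. The guess of 2.50 Å for C6-Br1 proved 0.07 Å too short. For the new bond, the product has N5-C6 measuring 1.52 Å at the path's end, and the saddle point has N5-C6 of length 2.07 Å at the transition state. The forecast of 2.12 Å for N5-C6 ended up 0.05 Å too long. The potential was fitted to ωB97M-V in def2-TZVPD.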